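As drawn in `C[Se@@:5]([CH2:2][C:7](c1ccccc1F)=[CH2:9])=[O:4]>>C[Se:5][O:4][CH2:9][C:7](c1ccccc1F)=[CH2:2]`, selenium Se5 of the reactant bears a methyl group, oxygen O4 through a double bond, and the methylene carbon C2; Se5 is drawn as a stereocentre. C2 is bonded to C7, the middle carbon of a three-carbon chain. C7 bears a phenyl ring with a fluorine ortho to the point of attachment, and a double bond joins C7 to the terminal methylene carbon C9. C2 and C9 each carry two hydrogens and no other substituent. The reactant is a selenium oxide with this unsaturated chain on selenium. The reacting atoms Se5, C2, C7, C9 and O4 form a ring of five atoms at the transition state. Across that ring, the C9-O4 bond forms and the C2-Se5 bond breaks, C7-C2 rises to a double bond, C9-C7 drops to a single bond, and Se5-O4 drops to a single bond. The product is an open chain in which O4 links Se5 and C9: selenium now bears its methyl group and O4, and C2 is the new terminal methylene carbon on C7. As drawn, this reaction is a [2,3]-sigmatropic rearrangement of an allylic sulfoxide or selenoxide (the Mislow-Evans type); a card (the numbers of one class's reactions, counted together) of that class is counted over 33 such reactions that we have computed ourselves; all of them start from allyl methyl selenoxide, or an allyl methyl selenoxide with a group on the middle carbon or an (E) group on the far end carbon of the allyl part. Electronic energies throughout, at ωB97M-V/def2-TZVP//B3LYP-D3(BJ)/def2-SVP in the gas phase; barriers are measured from the minimum at the reactant end of the path. Eight of ten barriers of the card lie between 14.9 kcal/mol and 19.0 kcal/mol; the median is 16.5 kcal/mol. As an estimate for a member left out, the median of the others has a mean absolute error of 1.3 kcal/mol; for 82% of the members it lies within two kcal/mol. The card's estimate for this reaction, made without it, comes to 16.5 kcal/mol. Calculated, this reaction's barrier is 17.6 kcal/mol. The range of eight in ten of the card's barriers has this one inside it. Estimate and calculation lie 1.1 kcal/mol apart, the estimate too low; on the mean the card errs by 1.3 kcal/mol, so this miss is about as large. At the saddle point, eight of ten of the card's reactions show C9-O4 at 2.06 Å to 2.15 Å; estimate 2.12 Å, calculation 2.07 Å; eight of ten of the card's reactions show C2-Se5 at 2.42 Å to 2.60 Å; estimate 2.51 Å, calculation 2.46 Å.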